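Two bonds have to be made in `[CH2:9]=[N+:7]=[N-:6].FC(F)(F)c1cccc(C[C:1]#[CH:3])c1>>FC(F)(F)c1cccc(C[C:1]2=[CH:3][N:6]=[N:7][CH2:9]2)c1`: C9-C1 and N6-C3. Both can be picked out from the labels of the drawing. On the left stand two molecules. In `[CH2:9]=[N+:7]=[N-:6]` the methylene carbon is C9, the inner nitrogen is N7 and the outer nitrogen is N6; C9 and N6 are the two ends of a chain of three atoms, with N7 between them. In `FC(F)(F)c1cccc(C[C:1]#[CH:3])c1` the triple bond joins C1 and C3. C3 carries a hydrogen, and C1 carries a methylene group that leads to a benzene ring, on which the trifluoromethyl group stands meta to that methylene.

The step drawn here, read from left to right, is a 1,3-dipolar cycloaddition of a diazo compound to an alkyne.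

The ring of the drawn product has five atoms: C1, C3, N6, N7 and C9. In that ring C9 is bonded to C1 and to N7, and N6 is bonded to C3 and to N7. C9-N7 drops to a single bond. C1-C3 is drawn triple on the left and double on the right, and N7-N6 is drawn double on both sides. On the right C3 still carries its hydrogen, and the side chain with the benzene ring stands on C1.

Two conventions hold from here on. Energies are given in electronic energy at B3LYP-D3(BJ)/def2-SVP in the gas phase and a barrier is counted from the complex of the two partners, unless something else is named. By bond order is meant the Wiberg bond order in the IAO basis.

How far apart do C9 and C1, and N6 and C3, stand near the start of the stretch, and what is the energy there? The point at 3% of the stretch of the path in which the bonds change has an electronic energy at B3LYP-D3(BJ)/def2-SVP in the gas phase of 11.1 kcal/mol above the complex of the two partners, with 2.62 Å for C9-C1 (bond order 0.07), 2.60 Å for N6-C3 (0.06).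

Where does the transition state lie? The transition state comes at 31% of the stretch of the path in which the bonds change. Judged by how far the bond changes have come at the transition state, 27% on average (under 40% early, over 60% late), the transition state is early; the per cent of the stretch says where it lies on the way, which is another measure. The path has a single stage.

How high does the transition state stand? The calculation gives a barrier that comes to 19.5 kcal/mol in electronic energy above the complex of the two partners at B3LYP-D3(BJ)/def2-SVP in the gas phase. Beside it stands a barrier that comes to 21.1 kcal/mol in electronic energy above the complex of the two partners at ωB97M-V/def2-TZVP//B3LYP-D3(BJ)/def2-SVP in the gas phase.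

Where do C9-C1 and N6-C3 stand on the product side of the transition state, and how much energy is still to come there? The point at 77% of the stretch of the path in which the bonds change has an electronic energy at B3LYP-D3(BJ)/def2-SVP in the gas phase of 19.0 kcal/mol below the complex of the two partners, with 1.63 Å for C9-C1 (bond order 0.93), 1.89 Å for N6-C3 (0.79). From the point at 77% of that stretch the energy has 29.5 kcal/mol yet to fall to the minimum at the product end of the path. Over the whole step the calculation finds a reaction energy of -48.5 kcal/mol in electronic energy between the minima at the two ends of the path at B3LYP-D3(BJ)/def2-SVP in the gas phase.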